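Which bonds change in the step `N#Cc1ccc([C@@:11]23[CH:10]=[CH:4][C@@H:6]([CH:7]=[CH:5]2)[CH2:3][CH2:1]3)cc1>>N#Cc1ccc(-[c:11]2[cH:10][cH:4][cH:6][cH:7][cH:5]2)cc1.[CH2:3]=[CH2:1]`, and how high is its barrier?

The bonds that have to go are C11-C1 and C6-C3; none has to be made between atoms that stand apart in the reactant, `N#Cc1ccc([C@:11]23[CH:5]=[CH:7][C@H:6]([CH:4]=[CH:10]2)[CH2:3][CH2:1]3)cc1`. Read as drawn, that reactant has a bicyclic core with two bridgehead carbons, C11 and C6. Three bridges of two carbons each join them: C10 and C4 with a double bond between them, C5 and C7 with another double bond, and C1 and C3 with a single bond. C11 carries a para-cyanophenyl group, and C6 carries a hydrogen.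

The bridge of C1 and C3 is the one that leaves. With C11-C1 and C6-C3 cut, these two carbons stand free of the core, and C3-C1 rises to a double bond, which gives ethene, `C=C`. What stays behind is the ring of C11, C10, C4, C6, C7 and C5, a six-membered ring in the reactant as drawn and again in the product. C11 and C6 stand opposite each other in that ring, so the departing fragment is attached across it at its two ends. In the reactant C11-C10, C11-C5, C4-C6 and C6-C7 are drawn single, and all four gain double-bond character. C10-C4 and C7-C5 are drawn double in the reactant, and they give up double-bond character. The ring is then a benzene ring, in `N#Cc1ccc(-[c:11]2[cH:10][cH:4][cH:6][cH:7][cH:5]2)cc1`, a biaryl with the cyano group at the para position of the other ring. The cyanophenyl group keeps the connections it has in the reactant and stays attached at C11.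

The remaining question is the height of the barrier to this loss of ethene.

Each number in a solvent rests on single points at the gas-phase geometries, in electronic energy at B3LYP-D3(BJ)/def2-SVP, and is set against the gas phase; the barrier is counted from the minimum at the reactant end of the path; up to 0.5 kcal/mol counts as about the same. The calculation finds a barrier of 25.5 kcal/mol in the gas phase. In the conductor-like model acetonitrile lowers the barrier by 0.6 kcal/mol and toluene lowers it by 0.3 kcal/mol: the second counts as about the same as in the gas phase. In SMD acetonitrile lowers the barrier by 0.1 kcal/mol and toluene raises it by 0.2 kcal/mol: both count as about the same as in the gas phase. For each solvent the two continuum models, the conductor-like one and SMD, give barriers within 0.5 kcal/mol of each other. The charges are IAO charges. The labelled atoms are C1 and C3 of the departing bridge and the ring carbons C11, C10, C4, C6, C7 and C5; at them C11-C1 and C6-C3 break, C3-C1 rises to a double bond, C11-C10, C11-C5, C4-C6 and C6-C7 gain double-bond character, and C10-C4 and C7-C5 give up double-bond character. The labelled atoms bear about as much charge, whatever its sign, at the transition state as at the reactant end of the path. In every 100 steps computed alike whose labelled atoms bear about as much charge, signs aside, at the transition state, acetonitrile in the conductor-like model lowers the barrier in 51, raises it in 16 and leaves it about the same in 33: this step belongs to the 51 with the lower barrier; in SMD acetonitrile leaves this step's barrier about the same. This step's gas-phase barrier is better taken from ωB97M-V/def2-TZVP, which on the same geometries gives 32.8 kcal/mol.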